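In `C/[N:4]=[C:8](\C)[O:9][C:5](=O)c1cccc(Cl)c1>>C[N:4]([C:8](C)=[O:9])[C:5](=O)c1cccc(Cl)c1`, the bond to be made is N4-C5 and the bond to be broken is O9-C5. The step drawn here, read from left to right, is a Mumm rearrangement.

What is the reactant? It is an open chain attached to one benzene ring. N4 carries a methyl group and is double-bonded to C8. C8 carries a second methyl group and is singly bonded to O9. O9 links C8 to C5.

What sits at C5? C5 is a carbonyl carbon: it has its own doubly bonded oxygen, which is not among the labelled atoms, and it is attached directly to the benzene ring. That ring has a chlorine atom meta to the position that bears C5.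

How do the two methyl groups stand in the drawing? As drawn, they lie on the same side of the N4-C8 double bond, and O9 lies across that bond from the methyl group on N4.

Which atoms does C5 connect? The atoms N4, C8 and O9 form a chain of three. In the reactant, C5 is bonded to the O9 end of this chain. In the product, it is bonded to the N4 end.

What is new in the product, `C[C:8](=[O:9])[N:4](C)[C:5](=O)c1cccc(Cl)c1`? N4-C5 is the new bond. C8-O9 rises to a double bond, and C8-N4 drops to a single bond. N4 now bears three carbon atoms: its methyl carbon, C8 and C5. C8 is now the carbonyl carbon of an acetyl group, with O9 as its oxygen.

Gas phase, electronic energies, barriers from the reactant at its lowest located minimum; the geometries come from B3LYP-D3(BJ)/def2-SVP. +0.8 kcal/mol: by so much this step's barrier moves from B3LYP-D3(BJ)/def2-SVP, 20.8 kcal/mol, to ωB97M-V/def2-TZVP, 21.6 kcal/mol. Its class, 39 steps computed alike, has a median of +1.9 kcal/mol for that change, with eight of ten from +0.8 kcal/mol to +2.7 kcal/mol: this step lies at the lower edge of that span. In eight of ten or more of these steps the class's median, added to the barrier at B3LYP-D3(BJ)/def2-SVP, gave the barrier at ωB97M-V/def2-TZVP to within 1.1 kcal/mol: on a next step of the class computed alike allow for that much. Tried on this step: 22.7 kcal/mol expected, 21.6 kcal/mol found at ωB97M-V/def2-TZVP: off by 1.1 kcal/mol, inside the allowance.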